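Begin at the reactant end of the path, before any bond has started to change. The whole step, with its labels, looks like this: `C[C:8]#[N+:7][N-:6]/[C:1](C)=[N:4]/c1cc(F)cc(F)c1>>C[c:8]1[n:7][n:6][c:1](C)[n:4]1-c1cc(F)cc(F)c1`. As drawn, from left to right, this step is a ring closure of an N-imidoyl nitrile imine to a 4H-1,2,4-triazole.

What are you looking at on the left? Start at C8 and walk along the molecule. C8 carries a methyl group and is joined by a triple bond to N7. N7 bears a positive formal charge and is joined by a single bond to N6, which bears a negative formal charge. N6 is joined by a single bond to C1. C1 carries another methyl group and is joined by a double bond to N4. And N4? It carries a phenyl ring with two fluorine atoms, each meta to the ring carbon attached to N4. So the reactant is an open chain with C8 at one end and N4 at the other, and neither N6 nor N7 carries a substituent.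

What stands on the right? The product `C[c:8]1[n:7][n:6][c:1](C)[n:4]1-c1cc(F)cc(F)c1` is neutral, with no formal charges. Its triazole ring has five members. The ring runs from C8 through N7, N6, C1 and N4 and back to C8.

Which bond has to form? One: C8-N4, the new bond that closes the ring. The drawing marks no bond as broken, and the atoms of the chain stay joined in the same sequence. What happens to the rest? Draw the ring with localised double bonds and you can read it off. C1-N4, double in the reactant, drops to a single bond. N6-C1, single in the reactant, rises to a double bond. C8-N7 is a triple bond on the left and a double bond on the right. The groups stay on their atoms: a methyl group on C8, a methyl group on C1, the difluorophenyl ring on N4. In the product, then, N4 stands between C8 and C1, and each of those two carbons bears a methyl group.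

A bond's progress is the share made of its change in Wiberg bond order from end to end of the path; the energies, electronic, in the gas phase, at B3LYP-D3(BJ)/def2-SVP, count from the minimum at the reactant end of the path. This step's barrier is 5.4 kcal/mol and its reaction energy -49.0 kcal/mol. The saddle point in numbers: C8-N4 2.46 Å (bond order 0.17). The forming bond has come 11% of its way at the saddle point; the 39 steps of its class computed alike show a median of 11%, eight of ten between 10% and 12%: this step lies at that median. Up to a reaction energy of -50.8 kcal/mol, their median, these steps make up the more downhill half, with saddle points at a median of 11%; the other half at 11%: within a point of each other: in this class the two halves do not part; this step is of the less downhill half. Three classes computed alike, in the order of their median reaction energies, each with that median and with the median of how far the bonds have come at its saddle points: this step's class, 39 steps: -50.8 kcal/mol, 11%; a [2+2] cycloaddition of two ketenes to a cyclobutane-1,3-dione, 37 steps: -27.5 kcal/mol, 39%; a 1,3-dipolar cycloaddition of nitrous oxide to an alkene, 79 steps: +0.9 kcal/mol, 42%. On a next step of this step's class allow for one point to either side of the class's median: eight of ten or more of its steps lie within that. At the more reliable ωB97M-V/def2-TZVP the median reaction energy for the 1,3-dipolar cycloaddition of nitrous oxide to an alkene would be about -5 kcal/mol in place of +0.9 kcal/mol, so over half of the steps counted for it are downhill, not uphill.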